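In `CC(=O)O[C:7]1=[CH:1][CH:9]=[CH:5][CH2:3][S:2]1>>CC(=O)O[C:7](/[CH:1]=[CH:9]\[CH:5]=[CH2:3])=[S:2]`, an acetoxy group sits on C7 through its ester oxygen and two hydrogens sit on C3, and these two carbons flank S2 in the six-membered ring of the reactant. The step drawn here, read from left to right, is a six-electron ring opening of a 2H-thiopyran, in which the bond from sulfur to the saturated ring carbon breaks, to an open-chain thiocarbonyl compound with a cis middle double bond. The ring holds two drawn double bonds, C1-C7 and C5-C9, joined through the single bond C1-C9. C1, C9 and C5 each bear one hydrogen, and sulfur is bonded to the two carbons C3 and C7. S2-C3 breaks, and S2-C7 rises to a double bond, which makes C7 a thiocarbonyl carbon bearing sulfur, the acetoxy oxygen and C1. C1-C7 drops to a single bond. C1-C9 rises to a double bond, and C5-C9 drops to a single bond. C3-C5 rises to a double bond, which turns C3 into a methylene end of the open chain. Gas phase, electronic energies, barriers from the reactant at its lowest located minimum; the geometries come from B3LYP-D3(BJ)/def2-SVP. This step's barrier reads 23.3 kcal/mol at B3LYP/def2-SVP and 22.8 kcal/mol at B3LYP-D3(BJ)/def2-SVP, a move by -0.5 kcal/mol. The median move among 290 steps of its class computed alike is +0.1 kcal/mol; eight of ten of those steps lie between -0.1 kcal/mol and +0.5 kcal/mol: this step lies under the lower end of that span. The class's median move is small, +0.1 kcal/mol, so it is the allowance that counts; for a next step of this class computed alike, add the class's median to its barrier at B3LYP/def2-SVP and allow 0.4 kcal/mol either way for the barrier at B3LYP-D3(BJ)/def2-SVP: no fewer than eight of ten counted steps lay within the allowance. The bare distance between this step's two barriers is 0.5 kcal/mol; the sum with the median is 23.4 kcal/mol, 0.6 kcal/mol the distance left: outside the allowance; here the barrier at B3LYP/def2-SVP taken as it is lies nearer than the sum. This step belongs to the 290 steps counted.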